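Let us begin with what the drawing gives us. In `CC(=O)[N-:1]/[N+:6](C)=[N:2]/C(F)(F)F` three nitrogens stand in a chain. The end nitrogen N1 bears the acetyl group and a formal negative charge. The middle nitrogen N6 bears a methyl group and a formal positive charge. The other end, N2, bears the trifluoromethyl group and is joined to N6 by a double bond. Across from this chain we have the alkyne `CS[C:4]#[CH:8]`, where C4 bears the methylthio group and C8 bears a hydrogen.

Two ends can meet two carbons in two ways, and we draw both on the board. Path 1 runs as `CC(=O)[N-:1]/[N+:6](C)=[N:2]/C(F)(F)F.CS[C:4]#[CH:8]>>CS[C:4]1=[CH:8][N:2](C(F)(F)F)[N:6](C)[N:1]1C(C)=O`: N2-C8 forms and N1-C4 forms. Path 2 runs as `CC(=O)[N-:1]/[N+:6](C)=[N:2]/C(F)(F)F.CS[C:4]#[CH:8]>>CS[C:4]1=[CH:8][N:1](C(C)=O)[N:6](C)[N:2]1C(F)(F)F`: N1-C8 forms and N2-C4 forms. On either path N2-N6 drops to a single bond and C4-C8 drops from a triple to a double bond. In `CSC1=CN(C(F)(F)F)N(C)N1C(C)=O` the acetyl nitrogen is bonded to the carbon with the methylthio group, and in `CSC1=CN(C(C)=O)N(C)N1C(F)(F)F` the trifluoromethyl nitrogen is bonded to that carbon.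

What would one look for in these structures? One would expect the sulfur lone pair to push electron density onto C8. The forecaster reasoned that C4 would then be the end that accepts electron density. The forecaster thought that N1 would keep the larger share of the donor character despite the acetyl group. The forecaster judged that N2 would be the electrophilic end because of its trifluoromethyl group. The forecaster argued that path 1 would match N1 with C4 and N2 with C8, and that path 2 would pair like with like. The forecaster reasoned that path 2 would also bring the trifluoromethyl group up to the carbon bearing the methylthio group. The forecaster expected that path 1 would have the lower barrier, and that a clear gap would separate the two paths.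

Barriers are counted from the separated molecules; unless something else is named they are given in electronic energy, in the gas phase, at ωB97M-V/def2-TZVP//B3LYP-D3(BJ)/def2-SVP. The blind forecast that path 1 would have the lower barrier holds: the barrier in electronic energy above the separated molecules at ωB97M-V/def2-TZVP//B3LYP-D3(BJ)/def2-SVP in the gas phase on path 2, 14.5 kcal/mol, is higher than that on path 1, 13.0 kcal/mol. As for the size of the gap, the blind forecast of 3.0 kcal/mol for the gap by which path 1 would lie below the other, both barriers taken in electronic energy above the separated molecules at ωB97M-V/def2-TZVP//B3LYP-D3(BJ)/def2-SVP in the gas phase, came out 1.5 kcal/mol too large, which counts as a hit.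

For the pair as a whole, path 1 is favoured over path 2, of the paths computed, and the barrier in electronic energy above the separated molecules at ωB97M-V/def2-TZVP//B3LYP-D3(BJ)/def2-SVP in the gas phase of path 2 lies 1.5 kcal/mol above that of path 1. That verdict belongs to ωB97M-V/def2-TZVP. The levels tried are divided on it. Turning to the level that gave the geometries, the barrier in electronic energy above the separated molecules at B3LYP-D3(BJ)/def2-SVP in the gas phase on path 1, 6.7 kcal/mol, and that on path 2, 6.4 kcal/mol, are about the same. At the two ends of the reaction, the reaction energy in electronic energy between the separate, relaxed molecules of the two sides at ωB97M-V/def2-TZVP//B3LYP-D3(BJ)/def2-SVP in the gas phase on path 1, -65.1 kcal/mol, and that on path 2, -65.7 kcal/mol, are about the same.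

Now we walk each path to its transition state, where the reacting atoms form a ring of five atoms. By bond order is meant the Wiberg bond order in the IAO basis, by charge the IAO charge, at B3LYP-D3(BJ)/def2-SVP. Looking at where the two saddle points stand on their paths, the transition state is early in both paths. Take the forming bonds of path 1: N2-C8 at the transition state of path 1, 2.05 Å, is shorter than N1-C4, 2.31 Å. Now the same pair of bonds on path 2: N1-C8 at the transition state of path 2, 2.04 Å, is shorter than N2-C4, 2.44 Å.

Next we turn to the charges on the two end nitrogens, which we can set side by side across the paths. The charge on N2 at the transition state of path 1, -0.24 e, is more positive than that at the transition state of path 2, -0.35 e. At the acetyl end, the charge on N1 at the transition state of path 2, -0.20 e, is more positive than that at the transition state of path 1, -0.25 e. The alkyne carbons go on the board as well. Path 1 has C8 with a charge of -0.21 e at the transition state of path 1 and C4 with a charge of -0.23 e. Path 2 has C8 with a charge of -0.17 e at the transition state of path 2 and C4 with a charge of -0.19 e.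

Does the charge on N1 at the transition state go along with the barrier in this pair?

In this pair the lower barrier in electronic energy above the separated molecules at ωB97M-V/def2-TZVP//B3LYP-D3(BJ)/def2-SVP in the gas phase goes with the more negative charge on N1 at the transition state.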